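`CO[C:7]1=[C:3](F)[CH2:5][S:6](=O)(=O)[CH2:2]1>>CO[C:7]([C:3](F)=[CH2:5])=[CH2:2].O=[S:6]=O`

`CO[C:7]1=[C:3](C(C)(C)C)[CH2:5][S:6](=O)(=O)[CH2:2]1>>CO[C:7]([C:3](C(C)(C)C)=[CH2:5])=[CH2:2].O=[S:6]=O`

As drawn, from left to right, either reaction is a cheletropic loss of sulfur dioxide from a 3-sulfolene to a diene.

The single change between the two structures stands on C3: the fluoro member carries a fluorine atom there, the tert-butyl member a tert-butyl group. Every other atom is common to both. Each reactant is a five-membered ring of one sulfur atom and four carbon atoms. The ring runs from C7 through C3, C5, S6 and C2 back to C7, with a double bond between C7 and C3. C7 bears a methoxy group, S6 bears two oxygen atoms, and C5 and C2 are methylene carbons, each bonded to S6. In both reactions C5-S6 and C2-S6 break, which frees S6 with its two oxygen atoms as sulfur dioxide. No new bond joins atoms that were unbonded in the reactant. Within the carbon chain C5-C3 rises to a double bond, C7-C2 rises to a double bond, and C3-C7 drops to a single bond. The varied group sits on an atom that is no end of a breaking bond: C3 is bonded to C5, an end of C5-S6, and it is shared by C5-C3 and C3-C7. The other product is the open diene, a chain of C2, C7, C3 and C5 with methylene ends at C2 and C5, the methoxy group on C7 and the varied group on C3.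

No lower barrier is named where the two lie within 1.0 kcal/mol; both kinds of energy rest on the geometries computed at B3LYP-D3(BJ)/def2-SVP, and the harmonic frequencies are computed there too; the barriers are told at B3LYP-D3(BJ)/def2-SVP, in the gas phase, all of them; the zero of both barriers is the reactant at its lowest located minimum; 298.15 K and 1 atm, ideal gas, are the conditions of the free energies.

The fluoro member's barrier stands at 19.5 kcal/mol and the tert-butyl member's at 17.6 kcal/mol in electronic energy, a gap of 1.9 kcal/mol with the tert-butyl member as the lower.

The barriers in free energy are 17.2 kcal/mol for the fluoro member and 16.3 kcal/mol for the tert-butyl member; the gap, 0.9 kcal/mol, is too close to call.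

With the change of the kind of energy the fluoro member's barrier moves by -2.3 kcal/mol and the tert-butyl member's by -1.3 kcal/mol; with its sign, as the tert-butyl member's barrier less the fluoro member's, the gap reads -1.9 kcal/mol and then -0.9 kcal/mol: a move of 1.0 kcal/mol.

For the 397 pairs counted in this class, which 293 reactions make up, a gap moves by 0.4 kcal/mol in the median where a barrier moves by 2.5 kcal/mol (sizes alone), and by 1.2 kcal/mol or less in eight pairs of ten; among the 225 pairs with a called gap in electronic energy the order is the same in free energy for 179, the other way round for none and too close to call for 46; this pair is among those counted.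

As for a further pair of this class, take the gap in electronic energy as the estimate of the gap in free energy, usually to within 1.2 kcal/mol; a barrier by itself moves by 2.5 kcal/mol in the median, at least twice as far as a gap (0.4 kcal/mol); what is counted is how the change of the kind of energy carries through a pair, not the error of the harmonic treatment.

This pair's gap moves by 1.0 kcal/mol, within the 1.2 kcal/mol that eight of ten keep; the order of the two is called in electronic energy and too close to call in free energy.

How often such an estimate holds was counted on some computed cases of the class; for further cases it may hold less often.

B3LYP-D3(BJ)/def2-SVP puts the electronic barriers too low: on the same geometries ωB97M-V/def2-TZVP gives 32.4 kcal/mol for the fluoro member and 31.8 kcal/mol for the tert-butyl member. By those values the two barriers are too close to rank.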